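Which bonds have to be made and which broken on the way across `COC(=O)C[C:4]#[N+:5][S-:3].c1cncc([C:7]#[CH:8])c1>>COC(=O)C[c:4]1[n:5][s:3][cH:8][c:7]1-c1cccnc1`?

Two bonds have to be made, C4-C7 and S3-C8, and no pair of atoms on the left comes apart. The step drawn here, read from left to right, is a 1,3-dipolar cycloaddition of a nitrile sulfide to an alkyne.

Let us take the left side molecule by molecule. The nitrile sulfide `COC(=O)C[C:4]#[N+:5][S-:3]` is an open chain whose reacting end runs C4, N5, S3: C4 and N5 share a triple bond, N5 carries a formal positive charge, and S3, at the end of the chain, carries a formal negative one. C4 also carries a methylene group, and that methylene bears a methyl ester group. The alkyne `[CH:8]#[C:7]c1cccnc1` is a pyridine ring with an ethynyl group on the ring carbon two bonds from the ring nitrogen: C7 is the alkyne carbon attached to that ring, and C8 is the terminal alkyne carbon with its hydrogen.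

The right side is one molecule, `COC(=O)C[c:4]1[n:5][s:3][cH:8][c:7]1-c1cccnc1`. Its new C4-C7 bond joins the carbon bearing the ester arm to the carbon bearing the pyridine ring, and its new S3-C8 bond joins the sulfur to the carbon bearing the hydrogen. The new ring has five members: C4, N5, S3, C8 and C7. In that ring C4-N5 and C7-C8, each triple on the left, are ring bonds that can be written as double. The formal charges at N5 and S3 are absent from the product as drawn.

Each reaction energy is the difference between the separate, relaxed molecules of the two sides: what the product side has, less what the reactant side has; the level is B3LYP-D3(BJ)/def2-SVP in the gas phase, for geometries and harmonic frequencies too; throughout this class two molecules become one; 298.15 K, every species an ideal gas at 1 atm. This step's reaction energy is -83.9 kcal/mol in electronic energy and -64.4 kcal/mol in free energy: a correction of +19.5 kcal/mol. +16.2 kcal/mol is the entropy term by itself: two freely moving molecules have become one, which trades translation and rotation for vibration; zero-point energy and thermal enthalpy make up the other +3.3 kcal/mol of the correction. Over 22,021 computed steps of every class in which two molecules become one (up to 28 non-hydrogen atoms), +18.1 kcal/mol is the median correction, and from +16.1 kcal/mol to +19.7 kcal/mol lie four in five; for a similar step of a class not counted here: add 18.1 kcal/mol to its electronic reaction energy; margin 2.0 kcal/mol. That margin comes from the classes counted, most of them cycloadditions, and does not hold for every class: many steps that join two molecules add only about 15 kcal/mol. In this class by itself 396 steps are counted: a median correction of +17.4 kcal/mol, with four in five from +15.9 kcal/mol to +19.4 kcal/mol; this step lies over that range. To estimate the reaction energy in free energy of a further step of this class, add 17.4 kcal/mol to its electronic reaction energy and allow 2.0 kcal/mol (how far that range reaches from its median); what the margin covers is the correction's spread, not the error of a reaction energy. On this step, by the count of molecules alone, -83.9 kcal/mol plus 18.1 kcal/mol gives -65.8 kcal/mol, 1.4 kcal/mol from the computed -64.4 kcal/mol: inside the count's margin of 2.0 kcal/mol. The class's rule yields -83.9 kcal/mol plus 17.4 kcal/mol, that is -66.5 kcal/mol, and leaves 2.1 kcal/mol to the computed -64.4 kcal/mol: outside the class's margin of 2.0 kcal/mol; on this step the rule by the count of molecules is the closer of the two.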